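Notes to self, azide plus alkyne. Reactant end of the path, every bond still as drawn on the left. One partner is `C[N:4]=[N+:9]=[N-:1]`: a chain of three nitrogens, N4, N9 and N1, with the methyl group on N4, the formal plus charge on the central N9 and the formal minus charge on the terminal N1. The other partner is `CC(C)OC[C:6]#[CH:2]`: a terminal alkyne, C6 triple-bonded to C2. C2 carries the hydrogen; C6 carries a methylene group, and through it an oxygen and an isopropyl group.

The whole step as drawn: `C[N:4]=[N+:9]=[N-:1].CC(C)OC[C:6]#[CH:2]>>CC(C)OC[c:6]1[n:1][n:9][n:4](C)[cH:2]1`. The step drawn here, read from left to right, is a 1,3-dipolar cycloaddition of an azide to an alkyne.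

Now read the right-hand side atom by atom. N4 ends up joined to C2 and N1 ends up joined to C6, so two bonds form, N4-C2 and N1-C6, and nothing breaks. Going round the new ring from C6: N1, N9, N4, C2 and back to C6, five atoms in all. N4 keeps its methyl group, C2 keeps its hydrogen and C6 keeps its side chain. N4-N9, N9-N1 and C2-C6 all stay in place as ring bonds.

Conventions for the rest of these notes. The setting, unless another is named: electronic energy, B3LYP-D3(BJ)/def2-SVP, the gas phase, with a barrier measured from the complex of the two partners. By bond order is meant the Wiberg bond order in the IAO basis, by charge the IAO charge.

On to the path itself, and the thing to place is the transition state. Where does it lie between the two ends? At the transition state the two forming bonds stand, on average, at 21% of their change in bond order; under 40% counts as early and over 60% as late, so it is early; the per cent of the stretch measures something else, the place on the way.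

How high does the path go at that saddle point? The calculation puts the climb at an 18.4 kcal/mol barrier at B3LYP-D3(BJ)/def2-SVP in the gas phase, in electronic energy, above the complex of the two partners. Beside it stands a 22.4 kcal/mol barrier at ωB97M-V/def2-TZVP//B3LYP-D3(BJ)/def2-SVP in the gas phase, in electronic energy, above the complex of the two partners.

Now N4-C2 and N1-C6 as a pair. Do they change together or one after the other? Along the path N4-C2 and N1-C6 change together.

Next C2 and C6, the carbons that take the new bonds: at 50% of the stretch of the path in which the bonds change, the electronic energy at B3LYP-D3(BJ)/def2-SVP in the gas phase is 12.0 kcal/mol above the complex of the two partners, with N4-C2 at 1.96 Å (bond order 0.56), N1-C6 at 1.96 Å (0.58).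

Then back to N4-C2 and N1-C6 once more: at 97% of that stretch the energy is -50.8 kcal/mol, with N4-C2 at 1.45 Å (bond order 1.17), N1-C6 at 1.42 Å (1.24).

The path goes on beyond the point at 97% of that stretch: the energy there is still 20.5 kcal/mol above the minimum at the product end of the path. The step as a whole comes out with a -71.3 kcal/mol reaction energy at B3LYP-D3(BJ)/def2-SVP in the gas phase, in electronic energy, between the minima at the two ends of the path.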